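Look at the drawing: `Oc1cc2c(c(c1)O)c(=O)c(O[C@@H]1O[C@@H](C)[C@H](OC(C)=O)[C@@H:3]([O:6][C:2](C)=[O:4])[C@@H:7]1O)c(-c1cc(c(c(c1)O)O)O)o2>>[C@H]1(O[C@H]([C@H](OC(=O)C)[CH:3]=[C:7]1O)C)Oc1c(=O)c2c(oc1-c1cc(c(O)c(c1)O)O)cc(O)cc2O.[OH:4][C:2](C)=[O:6]`.

The forecaster thought of one concerted thermal event. The forecaster reasoned that C3-O6 would be substantially heterolysed at the saddle point. C3 would then carry cationic character, and the acetate would carry anionic character. The forecaster argued that this charge separation would be costly in the gas phase. A secondary C3 should help a little. The neighbouring acetate-bearing carbon and the hydroxyl-bearing C7 should pull electron density inductively and hinder the cation at C3. Against this, the hydrogen on C7 should be somewhat activated, and the developing enol should gain from oxygen donation. The forecaster judged that these effects would roughly offset. The free energy correction was expected to be small and slightly favourable because the bonds would loosen. The cyclic arrangement should freeze some rotors. From that balance the forecaster inferred one figure for the barrier.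

For the geometry, the forecaster reasoned that the acetate oxygen O4 would be strongly basic at the transition state. The proton should therefore be caught in mid-transfer, slightly closer to O4 than to C7 in relative terms. The forecaster guessed one length for O4-H7 and one for C7-H7 from that picture.

This is a loss of acetic acid from an acetate.

On the drawn structures, C3-O6 and C7-H7 break, O4-H7 forms, C3-C7 becomes a double bond, O6-C2 rises to a double bond, and C2-O4 drops to a single bond.

OrbMol v2 (a neural network potential) yielded the energies and geometries. The potential imitates ωB97M-V/def2-TZVPD. A small network taught on like steps at the potential's target DFT level adjusted the electronic energies and left the geometries unchanged. Energies are gas-phase free energy (low modes after Grimme, 1 atm and 298 K), measured from the minimum at the start of the path.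

What does the step cost? The calculation arrives at an activation barrier of 48.8 kcal/mol. The blind guess of 46.0 kcal/mol for the barrier lies 2.8 kcal/mol under the calculated value. For the overall step there is an energy of reaction of -8.1 kcal/mol from one end of the path to the other, the products staying together as one complex. The barrier comes from a single initial conformer.

Now the structures themselves, beginning at the ring carbon C3. Its bond to the acetate oxygen shows C3-O6 at 1.43 Å at the reactant end and C3-O6 at 2.01 Å at the saddle point. The bond orders are Wiberg's, by GFN2-xTB. The saddle point has a C3-O6 bond order of 0.31 at the transition state and a C3-C7 bond order of 1.31. Inside the acetate, the same structure has an O6-C2 bond order of 1.46 and a C2-O4 bond order of 1.43.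

The hydrogen H7 comes next, with a C7-H7 bond order of 0.49 and an O4-H7 bond order of 0.31. On the carbon side the calculation returns a C7-H7 separation of 1.09 Å at the path's reactant end and C7-H7 at 1.27 Å at the saddle point. The guess of 1.33 Å for C7-H7 is 0.06 Å longer than the calculated value.

On the oxygen side, the acetic acid shows an O4-H7 length of 0.99 Å at the product end of the path. The saddle point has O4-H7 measuring 1.39 Å. The guess of 1.28 Å for O4-H7 is 0.11 Å shorter than the calculated value. The guess that the proton would sit closer to O4 does not hold, as the saddle point has it closer to C7. A hydrogen bond that is not drawn joins the former H7 to a hydroxyl oxygen at the end. The correction enters the electronic energy only, and the thermal terms are the potential's own.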